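I start with what the forecaster could see. It had the two structures, the list of bonds that change, the method and the medium. It had no number from the calculation.

The reactant is `N[C:5]1=[C:7](O)C[O:2][C:1]1=[O:3]`, a five-membered ring that holds O2 between C1 and a methylene carbon. The product is `N[C:5](=[C:1]=[O:3])[C@@:7]1(O)C[O:2]1`. I read the change off the drawings. C1-O2 breaks. C7-O2 forms. O2 keeps its methylene carbon, so a three-membered ring closes on C7. C7-C5 drops to a single bond. C1-C5 rises to a double bond. The reacting atoms C1, C5, C7 and O2 form a ring of four atoms at the transition state.

Now the forecast. The forecaster reasoned that the reactant holds a conjugated ester in a relaxed five-membered ring. It reasoned that the product gives this up for a three-membered ring and a ketene, which it judged a high-energy group. The forecaster thought that the amino group on C5 and the hydroxyl group on C7 would only soften the cost. It therefore expected the product to lie high above the reactant. The forecaster argued that an oxygen shift of this kind should carry a very high barrier, since the old bond would have to rupture largely before the new one is well made. The forecaster inferred that the transition state should look like the product. It expected C1-O2 to be largely broken and stretched there. It expected C7-O2 to be fairly advanced already, because the migrating oxygen would stay close to both carbons.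

I turn to the calculation, geometry before energy. The saddle point shows lengths of 1.82 Å for C7-O2 and 2.17 Å for C1-O2 at the transition state. For reference, the calculation gives C1-O2 measuring 1.38 Å at the reactant end of the path, and it gives C7-O2 measuring 1.41 Å at the product end of the path.

How far have the bonds changed? A word on terms: by bond order is meant the Wiberg bond order in the IAO basis, by charge the IAO charge, at B3LYP-D3(BJ)/def2-SVP. The calculation finds that C1-O2 has made 77% of its change in bond order at the transition state, and that C7-O2 has made 50% of its change in bond order. On the sequence, along the path C1-O2 changes before C7-O2. Also, the path has a single stage.

Now I need energies, and a convention for them: barriers are counted from the minimum at the reactant end of the path; unless something else is named they are given in electronic energy, in the gas phase, at ωB97M-V/def2-TZVP//B3LYP-D3(BJ)/def2-SVP. The calculation gives a reaction energy of 54.0 kcal/mol in electronic energy between the minima at the two ends of the path at ωB97M-V/def2-TZVP//B3LYP-D3(BJ)/def2-SVP in the gas phase. For the climb it gives a 69.8 kcal/mol barrier in electronic energy above the minimum at the reactant end of the path at ωB97M-V/def2-TZVP//B3LYP-D3(BJ)/def2-SVP in the gas phase.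

I go through the guesses one at a time. On the position of the saddle point: the blind forecast that the transition state would be late holds: the saddle point is late. On the forming bond: the blind forecast of 1.85 Å for C7-O2 at the transition state came out 0.03 Å too long, which counts as a hit. On the breaking bond: the forecast of 2.05 Å for C1-O2 came out 0.12 Å too short, which counts as a hit. On the height: the blind forecast of 62.0 kcal/mol for the barrier in electronic energy above the minimum at the reactant end of the path at ωB97M-V/def2-TZVP//B3LYP-D3(BJ)/def2-SVP in the gas phase came out 7.8 kcal/mol too low.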